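In `C=[C:2]([NH:4][C:7]#N)[NH:5]C>>C[NH:5][C:7]#N.C=[C:2]=[NH:4]`, N5-C7 has to be made, N4-C7 and N5-C2 have to be broken, and N4-C2 rises to a double bond. A carbon-nitrogen bond forms, two carbon-nitrogen bonds break and a carbon-nitrogen single bond becomes a double bond: this pattern the step shares with the other members of its class, steps that start from one molecule, all from a public data set, all recomputed alike. In the steps of one class the same bonds change and the same ones share an atom; the members have at most 10 non-hydrogen atoms.

What is the reactant? It is one open-chain molecule built round C2, which carries a double bond to a terminal methylene carbon and single bonds to two nitrogens. N4 bears one hydrogen and the cyano group, attached through C7, whose triple bond runs to a nitrogen that carries no label. N5 bears one hydrogen and a methyl group.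

Where do the reacting atoms stand? N4 and N5 are both bonded to C2, and C7 lies three bonds from N5 along the chain through C2 and N4. At the saddle point the reacting atoms C2, N4, C7 and N5 form a ring of four atoms.

What comes out? Two molecules do. One is `C[NH:5][C:7]#N`, in which N5 bears the methyl group, one hydrogen and the cyano group. The other is `C=[C:2]=[NH:4]`, in which C2 bears two double bonds, one to the methylene carbon and one to N4, and N4 bears one hydrogen.

On geometries from B3LYP-D3(BJ)/def2-SVP throughout: electronic energies in the gas phase, with barriers from the minimum at the reactant end of the path.

At M06-2X/def2-TZVP this step's barrier is 62.6 kcal/mol, at ωB97M-V/def2-TZVP 61.3 kcal/mol: a move by -1.3 kcal/mol. Its class, 162 steps computed alike, has a median of -1.2 kcal/mol for that change, with eight of ten from -1.9 kcal/mol to -0.5 kcal/mol: this step lies inside that span. What to allow for on a next step of this class computed alike: 0.7 kcal/mol around the barrier at M06-2X/def2-TZVP with the class's median added, as in eight of ten or more of these steps. With nothing added this step's barriers at M06-2X/def2-TZVP and at ωB97M-V/def2-TZVP lie 1.3 kcal/mol apart; the class's median added gives a sum of 61.4 kcal/mol, 0.1 kcal/mol away: within the allowance. This step is itself among the 162 steps counted.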